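`C#[C:4][CH2:7][C:5](=O)[O:3]C`

A ring of four reacting atoms at the saddle point, O3, C4, C7 and C5, holds every bond change of `C#[C:4][CH2:7][C:5](=O)[O:3]C>>O=[C:5]=[CH2:7].C#[C:4][O:3]C`. A class here gathers steps in which the same bonds change; in this step a carbon-oxygen bond forms, a carbon-carbon bond breaks, a carbon-oxygen bond breaks and a carbon-carbon single bond becomes a double bond; its fellow members are steps that start from one molecule, from two public data sets, recomputed here. Of a structure only the changing bonds, and which of them have an atom in common, decide on membership; 10 non-hydrogen atoms is the largest member's size. The starting material `C#[C:4][CH2:7][C:5](=O)[O:3]C` is a methyl ester whose acid part ends in a terminal alkyne. The outer alkyne carbon bears one hydrogen, and the inner alkyne carbon is C4. C4 is bonded to the methylene carbon C7, which bears two hydrogens. C7 is bonded to C5, the carbonyl carbon of the ester group. C5 bears the carbonyl oxygen and the ester oxygen O3, and O3 carries the methyl group. In this step the bond C7-C4 breaks and the bond C5-O3 breaks. The new bond O3-C4 forms, and C7-C5 rises to a double bond. One molecule gives two: ketene `[CH2:7]=[C:5]=O` and methoxyacetylene `C#[C:4][O:3]C`. In ketene, C5 now bears two double bonds, one to the carbonyl oxygen and one to C7. In methoxyacetylene, the alkyne carbon C4 now bears O3 where the ester had C7. Measured from the minimum at the reactant end of the path, the two barriers share one level, B3LYP-D3(BJ)/def2-SVP, which also gave geometries and harmonic frequencies; the gas counts as ideal, 1 atm, 298.15 K; in this class one molecule passes through the saddle point. A free energy of activation holds more than the electronic barrier: the changes in zero-point energy and thermal enthalpy, and the entropy change times minus the temperature. This step's barrier goes from 87.4 kcal/mol in electronic energy to 84.8 kcal/mol in free energy: by -2.6 kcal/mol. 325 steps of the class are counted: their median correction is -2.8 kcal/mol, and four of five run from -4.6 kcal/mol to -1.5 kcal/mol; this step's correction lies inside that range. An estimate for a further step of the class: its electronic barrier with 2.8 kcal/mol taken off, give or take 1.8 kcal/mol; at least four counted steps in five bear that out. Here: 87.4 kcal/mol less 2.8 kcal/mol leaves 84.6 kcal/mol, against 84.8 kcal/mol computed: 0.2 kcal/mol apart, inside the margin.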